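In `O=[C:8]1[O:3][CH2:7][C@H:1]1Cl>>O=[C:8]=[CH:1]Cl.[O:3]=[CH2:7]`, C1-C7 and O3-C8 are the two bonds that have to break. The new bonding lies in C1-C8 and C7-O3: both stay in place, and each rises to a double bond.

The step drawn here, read from left to right, is a [2+2] cycloreversion of a beta-lactone to a ketene and a carbonyl compound.

What is the reactant? `O=[C:8]1[O:3][CH2:7][C@H:1]1Cl` is a four-membered ring of C8, O3, C7 and C1, closed in that order. C8 is the carbonyl carbon: it carries the oxygen outside the ring by a double bond and is tied to the ring oxygen O3 and to C1. O3 links C8 to C7, and the ring therefore holds an ester group. C7 is a methylene carbon between O3 and C1. C1 is the stereocentre, and it carries chlorine and one hydrogen beside its ring bonds to C7 and C8.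

Where do the breaking bonds lie in that ring? C1-C7 and O3-C8 are opposite edges, with no atom in common. Cutting both leaves two pieces of two ring atoms each: C1 with C8, and C7 with O3.

What do the two pieces become? The piece with C1 and C8 is `O=[C:8]=[CH:1]Cl`, where C8 now bears two double bonds, one to its oxygen and one to C1. C1 bears chlorine and hydrogen, and its stereocentre is gone. The piece with C7 and O3 is `[CH2:7]=[O:3]`, formaldehyde, where C7 bears two hydrogens and O3 is a carbonyl oxygen.

Gas phase, electronic energies, barriers from the reactant at its lowest located minimum; the geometries come from B3LYP-D3(BJ)/def2-SVP.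

This step's barrier is 58.9 kcal/mol at M06-2X/def2-TZVP and 59.1 kcal/mol at ωB97M-V/def2-TZVP: it moves by +0.2 kcal/mol.

Eight of ten of the 161 steps of its class computed alike show a move between +0.1 kcal/mol and +1.6 kcal/mol, with a median of +0.7 kcal/mol: this step lies inside that span.

A next step of this class computed alike: its barrier at M06-2X/def2-TZVP plus the class's median, give or take 0.9 kcal/mol, is what to expect at ωB97M-V/def2-TZVP: it held in eight of ten or more of these steps.

For this step the sum is 59.6 kcal/mol and the barrier at ωB97M-V/def2-TZVP 59.1 kcal/mol: 0.5 kcal/mol apart, within the allowance.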